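In `COc1ccccc1[C:5]1=[CH:7][CH2:3][O:6][S@@:1](=O)[CH2:9]1>>COc1ccccc1[C:5]([CH:7]=[CH2:3])=[CH2:9].O=[S:1]=[O:6]` two bonds have to break, C9-S1 and C3-O6, and the bonds to be made are the new pi bonds of C9-C5, C7-C3 and O6-S1, each of which rises to a double bond, while C5-C7 drops to a single bond. The step drawn here, read from left to right, is a retro-hetero-Diels-Alder loss of sulfur dioxide from a sultine to a diene. The sultine is a six-membered ring that runs through C5, C7, C3, O6, S1 and C9 and closes back on C5. It holds one carbon-carbon double bond, C5-C7, and its sulfur and oxygen are neighbours in the ring. S1 is a stereocentre: it carries an exocyclic oxygen, drawn with a double bond, as well as ring oxygen O6 and ring carbon C9. C3 and C9 are the two methylene carbons of the ring, with C3 bound to O6 and C9 bound to S1. C7 bears one hydrogen. C5 bears the one carbon substituent of the ring, a phenyl group with a methoxy group ortho to the point of attachment. This aryl group and its methoxy group take no part in the bonds that change. At the saddle point the reacting atoms form a ring of six atoms, and the shape is exo. Two molecules leave the step. In the diene, C9 and C3 are terminal methylene carbons, C7 keeps its hydrogen, and C5 carries the aryl group on the inner part of the chain C9, C5, C7, C3. In sulfur dioxide, S1 bears just two oxygens, O6 and the exocyclic oxygen of the sultine. Electronic energies in the gas phase, barriers from the reactant at its lowest located minimum; both levels on geometries from B3LYP-D3(BJ)/def2-SVP. From B3LYP-D3(BJ)/def2-SVP to B3LYP-D3(BJ)/def2-TZVP this step's barrier goes from 20.9 kcal/mol to 15.8 kcal/mol: by -5.1 kcal/mol. Of its class 78 steps are computed alike: for them that move has a median of -4.6 kcal/mol, and eight of ten lie between -5.3 kcal/mol and -3.2 kcal/mol: this step lies inside that span. For a next step of this class computed alike: add the class's median to the barrier at B3LYP-D3(BJ)/def2-SVP and allow for 1.4 kcal/mol: so near the sum came to the barrier at B3LYP-D3(BJ)/def2-TZVP in eight of ten or more of these steps. For this step the sum is 16.3 kcal/mol and the barrier at B3LYP-D3(BJ)/def2-TZVP 15.8 kcal/mol: 0.5 kcal/mol apart, within the allowance.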